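`COc1ccccc1[C:7]1=[C:2](C(F)(F)F)[CH2:9][O:8][C:6](=O)[CH2:1]1`

Let me read the ring before anything else. C7 carries a methoxyphenyl group, with the methoxy group ortho to the point of attachment. C2, next to it, carries a trifluoromethyl group. C7 and C2 share the one carbon-carbon double bond of the ring. C9 is a methylene next to C2, and it is joined to O8. C1 is a methylene on the other side of C7, and it is joined to C6. C6 is a carbonyl carbon, and O8 closes the ring onto it. So I count six ring atoms: C7, C2, C9, O8, C6, C1.

Here is the step as drawn: `COc1ccccc1[C:7]1=[C:2](C(F)(F)F)[CH2:9][O:8][C:6](=O)[CH2:1]1>>COc1ccccc1[C:7]([C:2](C(F)(F)F)=[CH2:9])=[CH2:1].O=[C:6]=[O:8]`

I read off the changes. Two bonds break: C1-C6 and C9-O8. C7-C2 drops to a single bond. C1-C7 rises to a double bond. C2-C9 rises to a double bond. O8-C6 rises to a double bond. C6 leaves with both of its oxygens as carbon dioxide. The rest is a diene with methylene ends at C1 and C9, the aryl group on C7 and the trifluoromethyl group on C2.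

As drawn, from left to right, this step is a retro-hetero-Diels-Alder loss of carbon dioxide from a 3,6-dihydro-2-pyranone to a diene.

What should one expect from these structures alone? A forecaster who saw only these structures would reason as follows. The forecaster reasoned that electrons would move around a closed loop. It concluded that the path would run as one event with no intermediate. The forecaster judged the allylic C9-O8 to be the weaker of the two breaking bonds. It expected charge on O8 to spread into the carbonyl group on C6 as that bond stretched. The forecaster argued that breaking C1-C6 would polarize the atoms less favorably. It concluded that C9-O8 would be the more advanced bond at the transition state, with C1-C6 lagging in the same event. The forecaster reasoned that a strong carbon-carbon bond would have to be cleaved and that the reaction would be uphill. It concluded that the transition state would be late, with both bonds stretched. It also guessed a figure for the barrier of this step in electronic energy.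

Now the path itself. What follows is electronic energy at B3LYP-D3(BJ)/def2-SVP in the gas phase wherever nothing else is named, with each barrier counted from the minimum at the reactant end of the path. By bond order is meant the Wiberg bond order in the IAO basis, by charge the IAO charge.

What do C1-C6 and C9-O8 look like near the start of the stretch? At 4% of the stretch of the path in which the bonds change the electronic energy at B3LYP-D3(BJ)/def2-SVP in the gas phase is 11.7 kcal/mol above the minimum at the reactant end of the path, with C1-C6 at 1.53 Å (bond order 0.93), C9-O8 at 1.62 Å (0.84).

Next I want the top of the climb. Where does the transition state lie? The transition state lies at 54% of the stretch of the path in which the bonds change. What do the same two bonds look like there? At 54% of the stretch of the path in which the bonds change the electronic energy at B3LYP-D3(BJ)/def2-SVP in the gas phase is 38.2 kcal/mol above the minimum at the reactant end of the path, with C1-C6 at 1.77 Å (bond order 0.61), C9-O8 at 2.22 Å (0.25).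

How high is that saddle point? The calculation puts the climb at a barrier of 38.2 kcal/mol in electronic energy above the minimum at the reactant end of the path at B3LYP-D3(BJ)/def2-SVP in the gas phase. Beside that figure stands a barrier of 45.0 kcal/mol in electronic energy above the minimum at the reactant end of the path at ωB97M-V/def2-TZVP//B3LYP-D3(BJ)/def2-SVP in the gas phase.

On the height, the blind forecast of 40.0 kcal/mol for the barrier in electronic energy above the minimum at the reactant end of the path at B3LYP-D3(BJ)/def2-SVP in the gas phase came out 1.8 kcal/mol too high, which counts as a hit. As for the place of the saddle point, the blind forecast that the transition state would be late does not hold: judged by how far the bond changes have come, the transition state is central.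

Do the two bonds change together or one after the other? I look for the point where each has come through the middle of its change. C9-O8 reaches half of its change at 39% of the stretch of the path in which the bonds change. Then the carbon-carbon bond. C1-C6 reaches half of its change at 62% of that stretch. The blind forecast that C9-O8 would change before C1-C6 along the path holds: along the path C1-C6 lags behind C9-O8.

What about the shape of the whole change? The forecast that the path would run in one stage holds: along the path the bonds change in one stage.

What do the two breaking bonds look like past the top? At 76% of the stretch of the path in which the bonds change the electronic energy at B3LYP-D3(BJ)/def2-SVP in the gas phase is 31.3 kcal/mol above the minimum at the reactant end of the path, with C1-C6 at 2.05 Å (bond order 0.27), C9-O8 at 2.37 Å (0.07). The point at 76% of that stretch is not the path's end: its energy stands 31.7 kcal/mol above the minimum at the product end of the path. The step has a -0.4 kcal/mol reaction energy in electronic energy between the minima at the two ends of the path at B3LYP-D3(BJ)/def2-SVP in the gas phase.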